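The question is how high the barrier of the step below comes out at each level of theory applied to it. In formic acid, `O[CH:5]=[O:2]`, C5 carries a hydroxyl group and a hydrogen and is double-bonded to O2. In the allene `C=[C:3]=[C:6](C)C`, C3 is the middle carbon, with a methylene end on one side and C6 on the other, and C6 bears two methyl groups. The reaction as drawn is `O[CH:5]=[O:2].C=[C:3]=[C:6](C)C>>C=[C:3]1[CH:5](O)[O:2][C:6]1(C)C`. Two bonds form, C3-C5 and C6-O2. C6-C3 drops to a single bond, and C5-O2 drops to a single bond. The product has a ring of four atoms, with the methylene group outside the ring on C3, the hydroxyl group on C5 and both methyl groups on C6. At the saddle point, the reacting atoms form a ring of four atoms. That saddle point and the minima on both sides were optimised at B3LYP-D3(BJ)/def2-SVP in gas phase.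

How high is the saddle point at the level of its own geometry? What do the other levels give, and what is the shift at each? Barriers are counted from the separated molecules; unless something else is named they are given in electronic energy, in the gas phase, at B3LYP-D3(BJ)/def2-SVP. For this saddle point the calculation finds a barrier of 45.7 kcal/mol in electronic energy above the separated molecules at B3LYP-D3(BJ)/def2-SVP in the gas phase.

The other levels are single points on those geometries, and the one that keeps the basis set comes next. Here the calculation arrives at a barrier of 51.5 kcal/mol in electronic energy above the separated molecules at B3LYP/def2-SVP//B3LYP-D3(BJ)/def2-SVP in the gas phase. In electronic energy in the gas phase, the change from B3LYP-D3(BJ)/def2-SVP to B3LYP/def2-SVP//B3LYP-D3(BJ)/def2-SVP raises the barrier, counted from the separated molecules, by 5.9 kcal/mol.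

The last level has another functional and another basis set. Its single point yields a barrier of 51.6 kcal/mol in electronic energy above the separated molecules at M06-2X/def2-TZVP//B3LYP-D3(BJ)/def2-SVP in the gas phase. In electronic energy in the gas phase, the change from B3LYP-D3(BJ)/def2-SVP to M06-2X/def2-TZVP//B3LYP-D3(BJ)/def2-SVP raises the barrier, counted from the separated molecules, by 5.9 kcal/mol.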